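Start with the ring in which the bonds change, five atoms, all labelled in this reaction: `C/[N:9]=[N+:5](\C)[N-:3]C1CCC1.C[C:8]#[CH:6]>>C[N:9]1[N:5](C)[N:3](C2CCC2)[CH:6]=[C:8]1C`. Walk round it with me: N9, N5, N3, then C6, then C8, and back to N9. As drawn, from left to right, this step is a 1,3-dipolar cycloaddition of an azimine to an alkyne.

Three of those atoms come from the azimine `C/[N:9]=[N+:5](\C)[N-:3]C1CCC1`, where they form a chain. N9 carries a methyl group and a double bond to N5; N5 carries a methyl group and the formal positive charge; N3 carries the formal negative charge and the cyclobutyl group. The other two atoms come from the alkyne `C[C:8]#[CH:6]`: C8 carries a methyl group, C6 carries a hydrogen, and a triple bond joins them. At one end of the chain stands N9, at the other N3, and N5 stands between them. So the chain offers two ends, and the alkyne offers two carbons. The drawing pairs them: N9 goes to C8, the carbon with the methyl group, and N3 goes to C6, the carbon with the hydrogen.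

Now read the right-hand side, `C[N:9]1[N:5](C)[N:3](C2CCC2)[CH:6]=[C:8]1C`. You see two new bonds, N9-C8 and N3-C6, and they close the ring. N9-N5 drops to a single bond. C8 and C6 stay joined, now by a double bond. Both formal charges are gone, and each methyl group, the hydrogen and the cyclobutyl group stay on the atoms that carried them.

That much you read off the drawing. For the path you need the calculation, and two conventions. Unless the sentence names something else, read every energy as electronic energy at B3LYP-D3(BJ)/def2-SVP in the gas phase and every barrier as measured from the complex of the two partners. Also, bond orders are Wiberg bond orders in the IAO basis.

Look at the atom pairs N9, C8 and N3, C6: 25% of the way along the stretch of the path in which the bonds change, the electronic energy at B3LYP-D3(BJ)/def2-SVP in the gas phase lies 15.1 kcal/mol above the complex of the two partners; N9-C8 measures 2.43 Å (bond order 0.14), N3-C6 measures 2.30 Å (0.17).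

Where does the transition state lie? The transition state lies at 43% of the stretch of the path in which the bonds change. How high is it? The calculation gives a barrier of 17.9 kcal/mol at B3LYP-D3(BJ)/def2-SVP in the gas phase, in electronic energy, above the complex of the two partners. Beside it stands a barrier of 20.9 kcal/mol at ωB97M-V/def2-TZVP//B3LYP-D3(BJ)/def2-SVP in the gas phase, in electronic energy, above the complex of the two partners.

How far have N9-C8 and N3-C6 come at that saddle point? The two forming bonds have made 32% of their change in bond order at the transition state, on average: by that measure (under 40% early, over 60% late) it is early; where it lies on the way, in per cent of the stretch, is another measure. The path runs in one stage.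

Now look again at N9-C8 and N3-C6, the two forming bonds: 97% of the way along the stretch of the path in which the bonds change, the electronic energy at B3LYP-D3(BJ)/def2-SVP in the gas phase lies 29.8 kcal/mol below the complex of the two partners; N9-C8 measures 1.58 Å (bond order 0.95), N3-C6 measures 1.51 Å (1.00). The path goes on beyond the point at 97% of that stretch: the energy there is still 14.2 kcal/mol above the minimum at the product end of the path. For the step, the calculation arrives at a -44.0 kcal/mol reaction energy at B3LYP-D3(BJ)/def2-SVP in the gas phase, in electronic energy, between the minima at the two ends of the path.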